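`Clc1ccc([CH:6]=[N+:7]=[N-:8])cc1.CC(=O)[C:9]#[CH:2]`

In this case the structures say a good deal before any energy is needed. On the diazo partner C6 carries one hydrogen and a para-chlorophenyl ring, and it is joined to N7, which is joined in turn to the terminal N8; as drawn, N7 bears a formal positive charge and N8 a formal negative one. On the alkyne partner C2 carries only a hydrogen and C9 carries an acetyl group, so the two ends of the triple bond differ in what stands on them. The reaction as drawn is `Clc1ccc([CH:6]=[N+:7]=[N-:8])cc1.CC(=O)[C:9]#[CH:2]>>CC(=O)[C:9]1=[CH:2][C@@H:6](c2ccc(Cl)cc2)[N:7]=[N:8]1`.

Reading across the arrow, each end of the chain C6, N7, N8 meets a carbon of the alkyne. Two bonds form: C6-C2 joins the carbon bearing the aryl ring to the carbon bearing the hydrogen, and N8-C9 joins the terminal nitrogen to the carbon bearing the acetyl group. C6-N7 drops to a single bond, and C2-C9 drops to a double bond. The product has a ring of five atoms, with C9, C2, C6, N7 and N8 in that order around it. C6 has four different neighbours there, namely hydrogen, the aryl ring, C2 and N7, and it has become a stereocentre. C9 keeps the acetyl group and C2 keeps its hydrogen. N7 and N8 are joined by a double bond in the product, as they are in the diazo partner as drawn, and no atom of the product bears a formal charge. The para-chlorophenyl ring and the acetyl group stand outside the new ring. At the saddle point the reacting atoms form a ring of five atoms. How high is the barrier to reach it?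

No structure was relaxed in a solvent: each number there rests on single points at the gas-phase geometries and is set against the gas phase; energies are electronic, at B3LYP-D3(BJ)/def2-SVP, the barrier counted from the complex of the two partners; 0.5 kcal/mol or less counts as about the same. For this ring closure the calculation finds a barrier of 14.7 kcal/mol in the gas phase. In the conductor-like model acetonitrile lowers the barrier by 2.9 kcal/mol and toluene lowers it by 1.4 kcal/mol. In SMD acetonitrile lowers the barrier by 2.9 kcal/mol and toluene lowers it by 1.5 kcal/mol. For each solvent the two continuum models, the conductor-like one and SMD, give barriers within 0.5 kcal/mol of each other. Charges are IAO charges. The labelled atoms are, as drawn, C6, N7 and N8 of the diazo partner with C2 and C9 of the alkyne partner: at them C6-C2 and N8-C9 form, C6-N7 drops to a single bond and C2-C9 drops to a double bond. The labelled atoms bear 0.17 e less charge, whatever its sign, at the transition state than at the reactant end of the path. In every 100 steps computed alike whose labelled atoms bear over 0.10 e less charge, signs aside, at the transition state, acetonitrile in the conductor-like model lowers the barrier in 31, raises it in 32 and leaves it about the same in 37: this step belongs to the 31 with the lower barrier; in SMD acetonitrile lowers this step's barrier.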